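Let us put the drawing on the board and read it slowly: `O=c1c(=O)[nH]c2c(c(OC)cc(c2)C[CH:4]=[CH2:7])o1.c1cc(ccc1[C:6]#[N+:1][O-:2])F>>c1(ccc([C:6]2=[N:1][O:2][C@H:4](Cc3cc4c(c(c3)OC)oc(c(=O)[nH]4)=O)[CH2:7]2)cc1)F`.

Take the alkene partner. C7 is a terminal methylene carbon, doubly bonded to C4. C4 carries one hydrogen and a methylene group, and that methylene group ties it to a benzene ring. The ring bears a methoxy group and is fused to a second ring holding two carbonyl groups. So the reacting carbons of this partner have a plain hydrogen-and-methylene surrounding, with the ring system one carbon removed from C4.

Now the other partner. C6 bears the fluorophenyl ring and is triply bonded to N1. N1 has a positive formal charge, and O2, joined to N1, has a negative one.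

The reaction is a cycloaddition of a nitrile oxide to a terminal alkene.

Comparing the two sides of the drawing, we see that C7-C6 forms and C4-O2 forms. C7-C4 becomes single. The triple bond C6-N1 appears as a double bond in the product, and the new ring there is five-membered.

That leaves us with open questions. What do the two new contacts look like at the transition state? What has become of the bonds the partners bring with them? Which partner gives up electrons? How high is the barrier, and where does the step finish? The source of both geometries and energies is the neural network potential OrbMol v2. The potential approximates ωB97M-V/def2-TZVPD. Geometries and energies both include a correction from a small network trained on similar steps at the potential's target DFT level.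

We begin with the geometry. The saddle point shows lengths of 2.16 Å for C7-C6 and 2.31 Å for C4-O2. Set beside these, we have C7-C6 of length 1.51 Å at the end of the path and a C4-O2 distance of 1.45 Å at the path's product end.

Distances alone leave the bonding unstated, so we add a word on the numbers we use next: GFN2-xTB provided both the charges and the Wiberg bond orders. For the new contacts, we find a bond order of 0.26 for C7-C6 at the saddle point beside a bond order of 0.18 for C4-O2. Now we look at the bonds the partners bring along, where the computation gives a bond order of 1.69 for C7-C4, a bond order of 2.08 for C6-N1 and a bond order of 1.36 for N1-O2.

Which way does charge go between the partners? The substrate has given up electron density at the transition state, and the fluorophenyl nitrile oxide has taken up electron density at the transition state.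

That brings us to the energies.

Counting starts at the separate molecules, with gas-phase electronic energy.

So how high is the climb? For this step we write down a barrier that comes to 8.9 kcal/mol. The barrier belongs to a single starting conformer.

And where does the step finish? On the board, the last entry is a reaction energy of -55.2 kcal/mol between the separated, relaxed molecules of both sides.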